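The question is how high the barrier of `C[C:2](C)=[S+:7][O-:8].C[C:5]#[C:4]c1cccnc1>>C[C:2]1(C)[S:7][O:8][C:4](c2cccnc2)=[C:5]1C` stands, how long the two forming bonds are at the transition state, and where that transition state lies on the path.

The forecaster reasoned that a three-atom dipole running from carbon through sulfur to oxygen would add across a triple bond and close a five-membered ring with sulfur and oxygen adjacent. As drawn, from left to right, this step is a 1,3-dipolar cycloaddition of a sulfine (a thiocarbonyl oxide) to an alkyne. Partner A is `C[C:2](C)=[S+:7][O-:8]`, which bears C2, S7 and O8, and partner B is `C[C:5]#[C:4]c1cccnc1`, which bears C4 and C5. C2 bears two methyl groups, C5 bears one methyl group, and C4 bears the pyridyl ring. C2-C5 and O8-C4 are the two bonds that form.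

The forecaster reasoned that both bonds would form in one kinetic event but out of step with each other. The forecaster thought, probably mistakenly, that the carbon end of the dipole would carry most of the nucleophilic character, which in a sulfine is usually placed on the oxygen. The oxygen end was thought to be the less committed terminus and was mistaken for the softer one, though it is the harder of the two. The pyridyl ring should stabilize negative or radical-like character at C4, and the forecaster inferred that C2 would attack C5 with C4 left for the oxygen to close.

For the height of the barrier, the forecaster judged the methyl pair on C2 to be the main brake, since C2 would become a quaternary carbon. The forecaster assumed that the unactivated internal alkyne would get limited electronic help from the pyridyl group. The forecaster reasoned that the loss of rotational and translational freedom would raise the free energy further above the complex. The forecaster inferred a figure for the barrier from these brakes.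

The forecaster pictured the alkyne only slightly bent and the sulfine only partly pyramidalized at the transition state. It expected C2-C5 to be the shorter of the two forming bonds there and it judged the position of that transition state central.

The answer now comes from the calculation. The level is ωB97M-V/def2-TZVP//B3LYP-D3(BJ)/def2-SVP in the gas phase and the energies are given in free energy (low modes after Grimme, 1 atm), unless something else is named; a barrier is counted from the complex of the two partners. In the calculation, the path has a single stage. The computed step has a barrier in free energy (low modes after Grimme, 1 atm) above the complex of the two partners at ωB97M-V/def2-TZVP//B3LYP-D3(BJ)/def2-SVP in the gas phase that comes to 34.2 kcal/mol. The blind forecast of 25.0 kcal/mol for the barrier in free energy (low modes after Grimme, 1 atm) above the complex of the two partners at ωB97M-V/def2-TZVP//B3LYP-D3(BJ)/def2-SVP in the gas phase lies 9.2 kcal/mol under the calculated value. For the step as a whole there stands a reaction energy of -32.7 kcal/mol in free energy (low modes after Grimme, 1 atm) between the minima at the two ends of the path at ωB97M-V/def2-TZVP//B3LYP-D3(BJ)/def2-SVP in the gas phase.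

Turning to the geometry, the optimised saddle point has C2-C5 at 2.22 Å at the transition state. The forecast of 2.15 Å for C2-C5 is 0.07 Å shorter than the calculated value and counts as a hit. The second new bond appears as O8-C4 at 2.20 Å. The forecast of 2.40 Å for O8-C4 is 0.20 Å longer than the calculated value. For scale, the ring closes with C2-C5 at 1.53 Å at the product end of the path and O8-C4 at 1.37 Å.

What remains is the electronic state of the saddle point. The charges are IAO charges and the bond orders are of Wiberg's kind, in the IAO basis, at B3LYP-D3(BJ)/def2-SVP. Within the two partners the structure has C5-C4 with a bond order of 2.34 at the transition state, C2-S7 with a bond order of 1.28 and S7-O8 with a bond order of 1.14. Between them it has C2-C5 with a bond order of 0.35 and O8-C4 with a bond order of 0.27. On the side of the charges, partner A has taken up 0.03 e of charge at the transition state, and partner B has given up 0.03 e of charge at the transition state. The oxygen terminus shows a charge of -0.81 e on O8 at the reactant end of the path, set against a charge of -0.72 e on O8 at the transition state. The carbon terminus shows a charge of -0.17 e on C2 at the reactant end of the path, set against a charge of -0.09 e on C2 at the transition state.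

The last question is the position on the path. C2-C5 has covered 35% of the way to its product bond order, and O8-C4 has covered 26% of the way to its product bond order. The two forming bonds have made 31% of their change in bond order on average. The blind forecast that the transition state would be central does not hold: the saddle point is early.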